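`Br/[CH:2]=[CH:1]/[CH:3]=[CH2:5].CN(C)C(=O)[CH:8]=[CH2:9]`

Six atoms make up the ring in which the bonds change: C2, C1, C3 and C5 of the diene `Br/[CH:2]=[CH:1]/[CH:3]=[CH2:5]`, and C8 and C9 of its partner `CN(C)C(=O)[CH:8]=[CH2:9]`. C2 carries the bromine, and C8 carries the dimethylamide group. In every case C3-C1 rises to a double bond. C5-C3 drops to a single bond, and C1-C2 drops to a single bond. The partner's C8-C9 drops to a single bond as well. The fork lies in how the two ends of the diene meet the two ends of the partner. In the ortho pairing, C5-C9 forms and C2-C8 forms, and the carbons bearing the two substituents become neighbours. In the meta pairing, C5-C8 forms and C2-C9 forms, and one ring carbon stands between them.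

Each pairing goes by two names, endo and exo, with the same bonds changing and stereoisomeric products. The exo ortho path ends in `CN(C)C(=O)[C@H]1CCC=C[C@@H]1Br`, the endo ortho path in `CN(C)C(=O)[C@@H]1CCC=C[C@@H]1Br`, the endo meta path in `CN(C)C(=O)[C@H]1CC=C[C@@H](Br)C1` and the exo meta path in `CN(C)C(=O)[C@H]1CC=C[C@H](Br)C1`. Two questions stand open. Does the pairing or the endo and exo name separate the barriers, and by how much?

Throughout, the bond orders are of Wiberg's kind, in the IAO basis and the charges are IAO charges, at B3LYP-D3(BJ)/def2-SVP. How far has each new bond come at each transition state? We begin with the exo ortho path, where C5-C9 stands at 45% of its change in bond order at the transition state of the exo ortho path, and C2-C8 stands at 27% of its change in bond order. For the energies that follow, energies are given in electronic energy at ωB97M-V/def2-TZVP//B3LYP-D3(BJ)/def2-SVP in the gas phase, unless something else is named, and a barrier is counted from the separated molecules. The calculation arrives here at a barrier of 14.2 kcal/mol in electronic energy above the separated molecules at ωB97M-V/def2-TZVP//B3LYP-D3(BJ)/def2-SVP in the gas phase on the exo ortho path.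

The endo form of the same pairing comes next: C5-C9 stands at 47% of its change in bond order at the transition state of the endo ortho path, and C2-C8 stands at 27% of its change in bond order. This path has a barrier of 15.4 kcal/mol in electronic energy above the separated molecules at ωB97M-V/def2-TZVP//B3LYP-D3(BJ)/def2-SVP in the gas phase on the endo ortho path.

The meta pairing brings the other two bonds into play. On its endo form, C5-C8 stands at 30% of its change in bond order at the transition state of the endo meta path, and C2-C9 stands at 41% of its change in bond order. The computed path shows a barrier of 16.9 kcal/mol in electronic energy above the separated molecules at ωB97M-V/def2-TZVP//B3LYP-D3(BJ)/def2-SVP in the gas phase on the endo meta path. On its exo form, C5-C8 stands at 30% of its change in bond order at the transition state of the exo meta path, and C2-C9 stands at 41% of its change in bond order. That path comes to a barrier of 15.9 kcal/mol in electronic energy above the separated molecules at ωB97M-V/def2-TZVP//B3LYP-D3(BJ)/def2-SVP in the gas phase on the exo meta path.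

Now the four can be set side by side. Within the ortho pairing, from the endo ortho path to the exo ortho path the barrier in electronic energy above the separated molecules at ωB97M-V/def2-TZVP//B3LYP-D3(BJ)/def2-SVP in the gas phase goes down by 1.2 kcal/mol, from 15.4 kcal/mol to 14.2 kcal/mol. The exo ortho path is favoured over the endo ortho path, of the paths computed. Across the two pairings on the exo side, from the exo ortho path to the exo meta path the barrier in electronic energy above the separated molecules at ωB97M-V/def2-TZVP//B3LYP-D3(BJ)/def2-SVP in the gas phase goes up by 1.7 kcal/mol, from 14.2 kcal/mol to 15.9 kcal/mol. On the endo side, the barrier in electronic energy above the separated molecules at ωB97M-V/def2-TZVP//B3LYP-D3(BJ)/def2-SVP in the gas phase on the endo ortho path, 15.4 kcal/mol, is lower than that on the endo meta path, 16.9 kcal/mol. The lowest barrier in electronic energy above the separated molecules at ωB97M-V/def2-TZVP//B3LYP-D3(BJ)/def2-SVP in the gas phase in the series is 14.2 kcal/mol, on the exo ortho path. The series as a whole spans a range of 2.7 kcal/mol between the lowest and the highest value of the barrier in electronic energy above the separated molecules at ωB97M-V/def2-TZVP//B3LYP-D3(BJ)/def2-SVP in the gas phase in the series.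

What sets the transition states apart? Consider the two new bonds on the ortho side: at the transition state of the exo ortho path, C5-C9 is further along than C2-C8, and at the transition state of the endo ortho path, C5-C9 is further along than C2-C8. And where do the transition states stand on the path? In the calculation, the transition state is early in all four paths. What of the charge at the carbon that bears the bromine? The ortho paths show -0.19 e on C2 at the transition state of the exo ortho path and -0.20 e on C2 at the transition state of the endo ortho path. The meta paths show -0.17 e on C2 at the transition state of the endo meta path and -0.16 e on C2 at the transition state of the exo meta path.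

And the product side? In rising order of the reaction energy in electronic energy between the separate, relaxed molecules of the two sides at ωB97M-V/def2-TZVP//B3LYP-D3(BJ)/def2-SVP in the gas phase: the exo meta path, -51.9 kcal/mol; the exo ortho path, -50.4 kcal/mol; the endo meta path, -49.3 kcal/mol, and the endo ortho path, -48.7 kcal/mol, about the same. A second set of energies remains for the ortho pairing, beginning with a barrier of 6.9 kcal/mol in electronic energy above the separated molecules at B3LYP-D3(BJ)/def2-SVP in the gas phase on the exo ortho path. Beside it stands a barrier of 7.9 kcal/mol in electronic energy above the separated molecules at B3LYP-D3(BJ)/def2-SVP in the gas phase on the endo ortho path.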